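Notes to self on the fragmentation of `C#[C:5][NH:2][C:6](=O)[OH:3]`. Start with the bookkeeping. O3-C5 forms. N2-C5 breaks. C6-O3 breaks. What comes out is `O=[C:6]=[NH:2]` plus `C#[C:5][OH:3]`, so the whole reaction is `C#[C:5][NH:2][C:6](=O)[OH:3]>>O=[C:6]=[NH:2].C#[C:5][OH:3]`.

Reading the drawn structure: N2 sits between the alkyne carbon C5 and the carbonyl carbon C6, and C6 carries the hydroxyl oxygen O3. In the products O3 is bonded to C5 and keeps its hydrogen, while N2 stays with C6. So the hydroxyl group moves from C6 to C5, and the atoms involved are C5, N2, C6 and O3. These reacting atoms form a ring of four atoms at the transition state.

Questions to carry along the path. Where in the stretch of bond changes does the transition state lie? How high is it? Do the three bonds change all at once, or one after the other? How much of each old bond remains at the product end?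

Conventions, so I don't mix things up when I reread this: bond orders are Wiberg bond orders in the IAO basis. For the energies, unless something else is named, an energy here is an electronic energy at B3LYP-D3(BJ)/def2-SVP in the gas phase, and a barrier is counted from the minimum at the reactant end of the path.

Reactant end of the stretch. The things to look at in the molecule are the gap between O3 and C5 across the ring and the state of the two bonds that are still drawn as single bonds. In the calculation, at 2% of the stretch of the path in which the bonds change the electronic energy at B3LYP-D3(BJ)/def2-SVP in the gas phase is 26.0 kcal/mol above the minimum at the reactant end of the path, with O3-C5 at 2.14 Å (bond order 0.05), N2-C5 at 1.37 Å (1.11), C6-O3 at 1.38 Å (0.97).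

Next thing to look at is the top of the profile and its place on the path. For its position, the transition state lies at 51% of the stretch of the path in which the bonds change. Judging that position, judged by how far the bond changes have come, the transition state is central. The computed height of the saddle point is an 80.3 kcal/mol barrier in electronic energy above the minimum at the reactant end of the path at B3LYP-D3(BJ)/def2-SVP in the gas phase. A single point on the same geometry gives an 81.2 kcal/mol barrier in electronic energy above the minimum at the reactant end of the path at ωB97M-V/def2-TZVP//B3LYP-D3(BJ)/def2-SVP in the gas phase.

Now the sequence question. N2-C5 is the bond to hold against each of the other two. For the new bond, along the path O3-C5 changes before N2-C5. For the other breaking bond, along the path C6-O3 changes before N2-C5. As for the overall shape, along the path the bonds change in one stage.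

Product end of the stretch. Here I check the bond from O3 to C5 in the new alkynol fragment and the two contacts that tie it to the other fragment. The optimised path shows that at 98% of the stretch of the path in which the bonds change the electronic energy at B3LYP-D3(BJ)/def2-SVP in the gas phase is 48.3 kcal/mol above the minimum at the reactant end of the path, with O3-C5 at 1.32 Å (bond order 1.11), N2-C5 at 2.15 Å (0.10), C6-O3 at 2.42 Å (0.02).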